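How high is the barrier to turning the amide bond in these two molecules? Start with the drawings: `N#C[C@H]1[CH2:1][N:2]([CH2:5]c2nc(Nc3ccccc3)nc(c2/C1=N/[H])C)[C:4](=[O:6])[c:3]1ccccc1`, case A, and `[CH2:12]1CN(C[CH2:8][N:9]1[C:10]([c:7]1n2c(nc1C)ccc(c2)C)=[O:11])c1c(cc(cc1)F)F`, case B. Each shows a turn around the carbon-nitrogen bond of a tertiary amide. At the moving part they share a core: a carbonyl carbon bonded to an oxygen, to an aromatic ring carbon and to a ring nitrogen whose other two neighbours are methylene groups. The differences lie in the company that core keeps. In case A the carbonyl carbon, C4, carries a phenyl ring through C3, and N2 belongs to a ring fused to a pyrimidine; C1 leads on to the carbon with the nitrile, while C5 leads to the pyrimidine. In case B the carbonyl carbon, C10, sits on C7 of a fused pair of aromatic rings, with a ring nitrogen and a methyl-bearing carbon beside C7, and N9 belongs to a piperazine whose far nitrogen carries a difluorophenyl group.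

A neural network potential named OrbMol v2 supplied both geometries and energies. The first thing I look at in such a drawing is which methylene faces the carbonyl oxygen. Before the turn C1 of case A stands on the side of O6, and after the turn C5 does. Before the turn C8 of case B stands on the side of O11, and after the turn C12 does. Every bond stays in place from start to end, and only the arrangement about the axis changes.

Barriers count from the first minimum, as gas-phase electronic energy. The turn in the first molecule takes a climb of 15.2 kcal/mol to the saddle point for case A. One starting conformer of each molecule was followed. Watch the axis bond first. C4-N2 of case A moves from 1.37 Å through 1.44 Å at the transition state to 1.38 Å. C4-C3 of case A turns as well on the way. The end of case A lies 2.4 kcal/mol above the start.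

Turning the second amide takes a climb of 9.3 kcal/mol to the saddle point for case B. At the saddle point C10-N9 of case B comes to 1.45 Å; it is 1.38 Å before the turn and 1.38 Å after the turn. Two dihedral angles follow the turn step by step. The dihedral angle O11-C10-N9-C12 of case B goes from about 145° before the turn to 61° in the transition structure and to about 0° after the turn. The dihedral angle O11-C10-N9-C8 of case B is about 0° before the turn, -61° in the transition state and about -145° after the turn. At the saddle point C8 and C12 of case B straddle the carbonyl plane and lean toward O11. Next come the atoms around the axis. Before the turn the total of the bond angles around N9 of case B is 350°, at the transition state about 330°, after the turn 351°. C10-C7 of case B reads 1.44 Å at the saddle point, against 1.47 Å before the turn and 1.48 Å after the turn. Before the turn C10-O11 of case B is 1.22 Å, at the transition state 1.21 Å, after the turn 1.22 Å. C7-C10 of case B turns as well on the way. C8 and C12 of case B are alike in the drawing, so any gap between the ends comes from the shape of the rest. The end minus the start of case B is 0.2 kcal/mol, too little to call one the lower.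

One saddle point was computed per molecule, and more may exist. Now set the two climbs side by side. Case B passes over a barrier 5.9 kcal/mol lower than that of case A. Keep in mind what that figure carries. The molecules differ in more than the groups beside the axis. A word on the numbers themselves. The potential imitates ωB97M-V with def2-TZVPD.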